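What can be read off the drawn structures before any number is asked for? The reactants are `C[CH:4]=[O:8]` and `N[CH:6](N)[CH2:2][CH3:7]`. In the aldehyde, C4 carries a methyl group and is doubly bonded to O8. In the diamine, C6 carries two amino groups and is bonded to C2, C2 is bonded to the methyl carbon C7, and H7 is one of the hydrogens on C7. The products are `C[CH:4]([OH:8])[CH:6](N)N` and `[CH2:7]=[CH2:2]`. Setting the two sides next to each other, C6-C4 forms and H7-O8 forms, while C6-C2 breaks and C7-H7 breaks. C2-C7 rises to a double bond, and C4-O8 drops to a single bond. The reacting atoms C4, O8, H7, C7, C2 and C6 form a ring of six atoms at the transition state.

What would one guess from this alone? The forecaster reasoned that two strong single bonds have to be given up and expected a very high barrier for that reason. It reasoned that the two amino groups should stabilise cationic or radical character growing on C6, and that the carbonyl oxygen should take up a hydrogen readily. The forecaster thought both features would bring the barrier down. The forecaster argued that a cation-like C6 would be poorly suited to bonding with C4, which should offset some of that help. It reasoned that the amino groups would weaken the bond from C6 to C2 and that this bond should be stretched a long way at the saddle point. The hydrogen transfer to O8 was expected to be about even or somewhat short of that. Its formation should therefore stand behind the carbon-carbon cleavage.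

The energies are electronic energies at B3LYP-D3/TZVP in the gas phase, each side as the set optimised it, each molecule on its own: the energies and the saddle point come from the RGD1 data set, which assigned the saddle point to this reaction with a trained classifier and reports no path followed from it at a DFT level. Ours are the bond orders (Wiberg, IAO basis) and the IAO charges, at B3LYP-D3(BJ)/def2-SVP on the set's geometries.

How long are the four bonds at the saddle point? The optimised structure has 2.26 Å for C6-C4 and 1.39 Å for H7-O8 and 2.63 Å for C6-C2 and 1.24 Å for C7-H7 at the transition state. On the breaking carbon-carbon bond: the forecast of 2.30 Å for C6-C2 was 0.33 Å too short. The forecast of 1.35 Å for H7-O8 was 0.04 Å too short, which counts as a hit.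

Lengths of different kinds of bond are awkward to set side by side. What do the bond orders say on how far each has come? For the other two bonds of the four, C6-C4 has made 40% of its change in bond order, and C7-H7 has made 40% of its change in bond order. As for cleavage against hydrogen transfer, the forecast that C6-C2 would be further along than H7-O8 at the transition state holds: at the transition state, H7-O8 is less advanced than C6-C2; by the shares of their change, 70% for C6-C2 and 34% for H7-O8. On average the four forming and breaking bonds stand at 46% of their change in bond order, and the saddle point is central.

How high is the climb, then? The calculation finds a barrier above the separate reactants that comes to 91.5 kcal/mol. Here the blind forecast of 80.0 kcal/mol for the barrier was 11.5 kcal/mol too low. How do the two sides compare? The step has a 13.7 kcal/mol reaction energy. The way back from ethene and the amino alcohol has a reverse barrier of 77.8 kcal/mol above the separate products.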